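`[CH2:5]=[CH:1][CH:7]=[CH2:3].C1CC1[CH:4]=[O:2]`

Both reactions join the same aldehyde, `[O:2]=[CH:4]C1CC1`, to a diene. The carbonyl carbon C4 bonds to the methylene end C5, and the carbonyl oxygen O2 bonds to the other diene end, C3. Two bonds form, C5-C4 and C3-O2. C1-C7 rises to a double bond, while C5-C1, C7-C3 and C4-O2 each drop to a single bond. A ring of six atoms, C3, C7, C1, C5, C4 and O2, closes in the product, with the cyclopropyl group on C4 and the new double bond between C1 and C7. In both members the reacting atoms form a ring of six atoms at the transition state, and the shape is endo.

One position differs. C3 carries hydrogen in `[CH2:5]=[CH:1][CH:7]=[CH2:3]` and a trifluoromethyl group in `[CH2:5]=[CH:1]/[CH:7]=[CH:3]/C(F)(F)F`, and the product `FC(F)(F)[C@H:3]1[CH:7]=[CH:1][CH2:5][C@@H:4](C2CC2)[O:2]1` keeps that group on the ring carbon bonded to O2 and C7. The varied group therefore sits directly on an atom that gains a bond, and C5-C4 forms at the other end of the diene. By how much does this one replacement change the barrier? Does it alter the new bond at C3, or the distant one at C5? What happens to the charge on C3 itself, and where does each reaction end?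

For the energies, the level is ωB97M-V/def2-TZVP//B3LYP-D3(BJ)/def2-SVP in the gas phase and the energies are given in electronic energy, unless something else is named; a barrier is counted from the separated molecules. In the calculation, going from the hydrogen member to the trifluoromethyl member raises the barrier in electronic energy above the separated molecules at ωB97M-V/def2-TZVP//B3LYP-D3(BJ)/def2-SVP in the gas phase by 1.1 kcal/mol, from 29.0 kcal/mol to 30.1 kcal/mol.

The two transition states come next, and for them charges are IAO charges and bond orders are Wiberg bond orders in the IAO basis, at B3LYP-D3(BJ)/def2-SVP. The bond to ask about at the outset is C3-O2, on the carbon bearing the group, and then C5-C4 with the atoms at its ends. Here the two members are about the same in the C5-C4 distance, the C3-O2 distance, the charge on C5, the charge on C4 and the charge on O2, all at the transition state. At C3 itself, the charge on C3 at the transition state of the hydrogen member, -0.12 e, is more negative than that at the transition state of the trifluoromethyl member, -0.05 e. As for the position along the path, the transition state is central in both members.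

The step ends at the two ring products, `C1=CC[C@@H](C2CC2)OC1` and `FC(F)(F)[C@H]1C=CC[C@@H](C2CC2)O1`, and here the reaction energy in electronic energy between the separate, relaxed molecules of the two sides at ωB97M-V/def2-TZVP//B3LYP-D3(BJ)/def2-SVP in the gas phase for the hydrogen member, -24.1 kcal/mol, and that for the trifluoromethyl member, -24.8 kcal/mol, are about the same. A second pair of barrier values stands beside the first: the barrier in electronic energy above the separated molecules at B3LYP-D3(BJ)/def2-SVP in the gas phase for the hydrogen member, 24.4 kcal/mol, and that for the trifluoromethyl member, 25.4 kcal/mol, are about the same.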